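For the step `[CH:8]#[N+:7][CH2-:3].N#Cc1cccc([C:5]#[CH:1])c1>>N#Cc1cccc([C:5]2=[CH:1][CH:8]=[N:7][CH2:3]2)c1`, which bonds change between which atoms, and how high is its barrier? As drawn, from left to right, this step is a 1,3-dipolar cycloaddition of a nitrile ylide to an alkyne. On C5 of the alkyne `N#Cc1cccc([C:5]#[CH:1])c1` sits a benzene ring with a cyano group meta to the alkyne, and on C1 sits one hydrogen; C1-C5 is drawn as a triple bond. The nitrile ylide `[CH:8]#[N+:7][CH2-:3]` runs from C8, which bears one hydrogen and is triply bonded to N7, through N7, with its formal positive charge, to C3, a methylene end with the formal negative charge. Two bonds form: C8-C1 joins the two hydrogen-bearing carbons, and C3-C5 joins the methylene end to the ring-bearing alkyne carbon. The product `N#Cc1cccc([C:5]2=[CH:1][CH:8]=[N:7][CH2:3]2)c1` is uncharged as drawn and holds a new five-membered ring made of C5, C1, C8, N7 and C3. In that ring, C1-C5 is drawn as a double bond, C8 is doubly bonded to N7, and C5 bears the benzene ring. Barriers from the separated molecules, in electronic energy, in the gas phase, on geometries optimised at B3LYP-D3(BJ)/def2-SVP. Between M06-2X/def2-TZVP and ωB97M-V/def2-TZVP this step's barrier moves by -0.1 kcal/mol: from 7.8 kcal/mol to 7.7 kcal/mol. In its class, 143 steps computed alike, the same change comes to -0.4 kcal/mol in the median and to between -0.7 kcal/mol and 0.0 kcal/mol in eight of ten: this step lies inside that span. A small median move, -0.4 kcal/mol: the allowance is what to mind; what carries over to a next step computed alike is the barrier at M06-2X/def2-TZVP plus the class's median, with an allowance of 0.4 kcal/mol, as an estimate of the barrier at ωB97M-V/def2-TZVP: it held in eight of ten or more of these steps. 0.1 kcal/mol is this step's miss with nothing added, 0.3 kcal/mol its miss with the median added (7.8 kcal/mol gives 7.4 kcal/mol, against 7.7 kcal/mol at ωB97M-V/def2-TZVP); the second is within the allowance; on this step the median added makes the miss larger, not smaller. This step is itself among the 143 steps counted.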